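The bonds to be made and broken are named by the atom labels of this reaction: `C[NH:4][CH:6](C)[N:7]=[C:3](N)N>>C[NH:4][C:3](N)(N)/[N:7]=[CH:6]\C`. Sorted by what happens to the bonds, this step stands with steps that start from one molecule, from a public data set, recomputed at one level, in which likewise a carbon-nitrogen bond forms, a carbon-nitrogen bond breaks, a carbon-nitrogen single bond becomes a double bond and a carbon-nitrogen double bond becomes a single bond. The class takes in which changing bonds share an atom and leaves out all else in a structure; in size the members go up to 10 non-hydrogen atoms.

N4-C3 is the bond to be made and C6-N4 the bond to be broken, while C3-N7 drops to a single bond and C6-N7 rises to a double bond. The reactant is a guanidine in which C3 bears two amino groups and is double-bonded to N7. The one further neighbour of N7 is C6, a saturated carbon that bears a methyl group and one hydrogen and is bonded to two nitrogens, N7 and N4. N4 is an amine nitrogen with a methyl group and one hydrogen. The atoms N4, C6, N7 and C3 make up an open chain in the reactant; at the saddle point these reacting atoms form a ring of four atoms. In the product C3 is a saturated carbon bearing four nitrogens, and N7 and C6 make up an imine in which C6 bears a single nitrogen.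

Measured from the minimum at the reactant end of the path, the two barriers share one level, B3LYP-D3(BJ)/def2-SVP in the gas phase, which also gave geometries and harmonic frequencies; in this class one molecule passes through the saddle point. At absolute zero the vibrations still hold energy, the zero-point energy; its change up to the saddle point corrects the electronic barrier. This step's barrier goes from 70.0 kcal/mol in electronic energy to 67.4 kcal/mol with zero-point energy: by -2.6 kcal/mol. Counted over 99 of the class's steps, the correction has a median of -1.6 kcal/mol; the middle four fifths reach from -2.5 kcal/mol to -0.8 kcal/mol; the step told here lies under that range. On a further step of the class take 1.6 kcal/mol off the electronic barrier and keep a margin of 0.9 kcal/mol: that held in at least four of five counted steps. Tried on this step: 70.0 kcal/mol with 1.6 kcal/mol taken off comes to 68.4 kcal/mol; the calculation gives 67.4 kcal/mol: 1.0 kcal/mol off, outside the margin.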